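`C[N+:1]([C-:6](c1ccccc1F)[CH:5]=[CH2:7])=[CH2:3]>>C[N:1]1[C:6](c2ccccc2F)=[CH:5][CH2:7][CH2:3]1`

`C[Si](C)(C)[C-:6]([CH:5]=[CH2:7])[N+:1](C)=[CH2:3]>>C[Si](C)(C)[C:6]1=[CH:5][CH2:7][CH2:3][N:1]1C`

The pair shown is made of two reactions of a single class: from left to right as drawn, a 1,5-electrocyclisation of a C-vinyl azomethine ylide each time.

The single change between the two structures is the group on C6: the 2-fluorophenyl member carries a 2-fluorophenyl group there, the trimethylsilyl member a trimethylsilyl group. In the 2-fluorophenyl member a carbon of the benzene ring is bonded to C6, and fluorine stands on the ring carbon next to it; in the trimethylsilyl member silicon is bonded to C6 and bears three methyl groups. The left-hand side of each reaction is an open chain. There N1 bears a formal positive charge and a double bond to the methylene carbon C3, while C6, bonded to N1, bears a formal negative charge and the vinyl group made up of C5 and C7. The right-hand side of each reaction is a neutral five-membered ring with one nitrogen atom in it. Its ring atoms, in order, are N1, C3, C7, C5 and C6. In both members C3-C7 forms, and this new bond closes the ring. C5-C7 drops to a single bond, N1-C3 drops to a single bond, and C6-C5 rises to a double bond. The changed group therefore sits on an atom whose bonds change, on both sides: on the negatively charged carbon at the left, and on the ring carbon C6 at the right, where C6 is one end of the double bond C6-C5.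

What is compared throughout is the electronic reaction energy in the gas phase; right-hand side less left-hand side, taken between the reactant and the product, each at its lowest located minimum: that is either member's reaction energy; the structures of reactants and products were optimised once, at B3LYP-D3(BJ)/def2-SVP, and both levels use them; a difference of 1.0 kcal/mol or less is too close to call; above that, the lower reaction energy is the more negative or less positive one.

For the reaction energy at B3LYP/def2-SVP the calculation returns -37.4 kcal/mol for the 2-fluorophenyl member and -41.7 kcal/mol for the trimethylsilyl member; the difference comes to 4.3 kcal/mol, and the lower value belongs to the trimethylsilyl member.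

Taken at B3LYP-D3(BJ)/def2-SVP, the reaction energy is -36.6 kcal/mol in the 2-fluorophenyl member's case and -41.0 kcal/mol in the trimethylsilyl member's: a difference of 4.4 kcal/mol, and the trimethylsilyl member lies lower.

The trimethylsilyl member's reaction energy less the 2-fluorophenyl member's equals the energy of an exchange on paper, in which the trimethylsilyl member's reaction runs forwards and the 2-fluorophenyl member's backwards.

Putting B3LYP-D3(BJ)/def2-SVP in place of B3LYP/def2-SVP shifts the 2-fluorophenyl member's reaction energy by +0.8 kcal/mol and the trimethylsilyl member's by +0.7 kcal/mol; that takes the difference from -4.3 kcal/mol to -4.4 kcal/mol: a change of 0.1 kcal/mol.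

For 122 pairs from 78 reactions of the class, the median sizes are 0.6 kcal/mol for the shift of a reaction energy and 0.2 kcal/mol for the change of a difference; in eight pairs out of ten the change stays at 0.7 kcal/mol or less; of 107 pairs with a lower member at B3LYP/def2-SVP, that member is still the lower at B3LYP-D3(BJ)/def2-SVP in 105, the other one in none, and the call is too close in 2; that count includes this pair.

On a further pair from this class, take the difference at B3LYP-D3(BJ)/def2-SVP to be its value at B3LYP/def2-SVP: within 0.7 kcal/mol of that value eight times out of ten; in 105 of the 107 ranked pairs the lower member stays the same; single reaction energies are shifted at least twice as much, 0.6 kcal/mol against 0.2 kcal/mol in the median; what is measured is the change of level, not the error of either level.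

Carried over unchanged, this pair's difference would be off by 0.1 kcal/mol, within the 0.7 kcal/mol allowed; and the trimethylsilyl member keeps the lower reaction energy from B3LYP/def2-SVP to B3LYP-D3(BJ)/def2-SVP.

How often such an estimate holds was counted on some computed cases of the class; for further cases it may hold less often.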